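`COc1ccc([C:8]2=[N:6][C@H:9](C)[CH2:4]2)cc1`

The bonds to be made and broken all lie among C4, C8, N6 and C9, in the reaction `COc1ccc([C:8]2=[N:6][C@H:9](C)[CH2:4]2)cc1>>COc1ccc([C:8](/[N:6]=[CH:9]\C)=[CH2:4])cc1`.

As drawn, from left to right, this step is a four-electron ring opening of a 1-azetine.

What is the reactant? The molecule `COc1ccc([C:8]2=[N:6][C@H:9](C)[CH2:4]2)cc1` holds a four-membered ring of three carbons and one nitrogen, with one double bond in that ring, and a six-membered aryl ring hangs from it. Read around by labels, the small ring runs as follows: C8 is double-bonded to N6, N6 is single-bonded to C9, C9 is single-bonded to C4, and C4 is single-bonded to C8.

What is the product? The molecule `[CH2:4]=[C:8](/[N:6]=[CH:9]\C)c1ccc(OC)cc1` keeps the aryl ring, and that is the only ring it has. The four labelled atoms now stand in an open chain, in the order C4, C8, N6, C9. In that chain C4-C8 is a double bond, C8-N6 a single bond and N6-C9 a double bond.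

Which bonds change, then? One bond breaks: C4-C9 is lost, and the small ring opens there. No bond forms between atoms that were apart in the reactant. Three bonds of the ring stay in place and change their order as drawn: C4-C8 rises to a double bond, N6-C9 rises to a double bond, and C8-N6 drops to a single bond.

What sits on the reacting atoms? C8 bears the aryl ring, a para-methoxyphenyl group, and keeps the same three neighbours from one side of the reaction to the other. N6 bears no group and no hydrogen on either side. C4 is a methylene carbon with two hydrogens and no other group; in the product it is a methylene end. C9 bears a methyl group and one hydrogen on both sides.

What becomes of the stereocentre? C9 is drawn with a defined configuration in the reactant, and it is the one stereocentre there. The product has none.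

With the structures settled, one question remains: how far along its path does the saddle point of this step stand, and where does that place the step among its like?

A bond's progress is the share made of its change in Wiberg bond order from end to end of the path; the energies, electronic, in the gas phase, at B3LYP-D3(BJ)/def2-SVP, count from the minimum at the reactant end of the path. This step's barrier is 38.3 kcal/mol and its reaction energy -1.6 kcal/mol. At the saddle point C4-C9 measures 2.17 Å (bond order 0.54). At the saddle point the breaking bond has come 48% of its way; its class, 284 steps computed alike, has a median of 46%, with eight of ten from 44% to 50%: this step lies inside that span. Halved at the median of their reaction energies, -6.2 kcal/mol, these steps show a median of 45% at the saddle points of the more downhill half and of 47% in the other half: in this class the bonds have come less far at the saddle points of the more downhill steps; this step is of the less downhill half. Three classes computed alike, in the order of their median reaction energies, each with that median and with the median of how far the bonds have come at its saddle points: a 1,3-dipolar cycloaddition of a nitrile imine to an alkene, 273 steps: -56.0 kcal/mol, 23%; a hetero-Diels-Alder reaction of a heterodiene with an alkene, 165 steps: -29.0 kcal/mol, 35%; this step's class, 284 steps: -6.2 kcal/mol, 46%. In this step's class the bonds have come within 4 points of the class's median in eight of ten or more of the steps: so much to allow for on a next step of the class; less far the more downhill that next step is. With the geometries unchanged, a better level, ωB97M-V/def2-TZVP, gives this step a reaction energy of +2.5 kcal/mol. In electronic energy the step is therefore uphill, not downhill. At ωB97M-V/def2-TZVP the median reaction energy for this step's class would be about -1 kcal/mol in place of -6.2 kcal/mol.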